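The question asks which bonds change in the step `CC(C)C[C:2]1=[C:4](Cl)[CH2:5][S:9](=O)(=O)[CH2:1]1>>CC(C)C[C:2]([C:4](Cl)=[CH2:5])=[CH2:1].O=[S:9]=O` and how high its barrier comes out. Two bonds have to break, C5-S9 and C1-S9. No atoms that start apart have to join. C5-C4 rises to a double bond, C2-C1 rises to a double bond, and C4-C2 drops to a single bond.

The reactant is a ring of five atoms, S9, C1, C2, C4 and C5, with the double bond between C2 and C4. S9 bears two oxygen atoms and is bonded to the two methylene carbons C1 and C5. C2 bears the isobutyl group and C4 bears the chlorine atom. Both substituents stay where they are: the product diene still has the isobutyl group on C2 and the chlorine atom on C4. Cutting both bonds at S9 opens the ring and sets S9 free with its two oxygen atoms as sulfur dioxide, whose sulfur has no bond to carbon. What remains is the four-carbon chain C1, C2, C4, C5, whose carbons stay joined. C1 and C5 become the two methylene ends of the diene, and C2 and C4 become its two inner carbons. The two halves of the ring differ as drawn: C1 is bonded to C2, which carries the alkyl group, and C5 is bonded to C4, which carries the chlorine atom, so C1-S9 and C5-S9 are two different bonds. Both of them break in the same step.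

One saddle point lies between the ring and the two products. How high does it stand above the reactant end of the path?

Energies are electronic, at B3LYP-D3(BJ)/def2-SVP; the barrier is counted from the minimum at the reactant end of the path; each number in a solvent rests on single points at the gas-phase geometries and is set against the gas phase; 0.5 kcal/mol or less counts as about the same. For the loss of S9 and its two oxygen atoms from the ring, the calculation finds a barrier of 20.9 kcal/mol in the gas phase. In acetonitrile the conductor-like model raises the barrier by 1.1 kcal/mol and SMD raises it by 1.3 kcal/mol. In toluene the conductor-like model raises the barrier by 0.7 kcal/mol and SMD raises it by 0.8 kcal/mol. In the conductor-like model the barrier comes out about the same in acetonitrile and in toluene: 0.4 kcal/mol apart. Charges are IAO charges. The labelled atoms are the ring atoms C1, C2, C4 and C5 and the sulfur atom S9, and at them C5-S9 and C1-S9 break, C5-C4 rises to a double bond, C2-C1 rises to a double bond, and C4-C2 drops to a single bond. Signs aside, the labelled atoms bear 0.64 e less charge at the transition state than at the reactant end of the path. In every 100 steps computed alike whose labelled atoms bear over 0.10 e less charge, signs aside, at the transition state, acetonitrile in the conductor-like model lowers the barrier in 31, raises it in 32 and leaves it about the same in 37: this step belongs to the 32 with the higher barrier; in SMD acetonitrile raises this step's barrier. On the same geometries the more reliable ωB97M-V/def2-TZVP gives this step a gas-phase barrier of 34.9 kcal/mol.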